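`CC(=O)/[CH:9]=[N+:6](/C)[O-:3].C[C:7]#[C:1]c1ccco1`

Five atoms make up the ring in which the bonds change: C9, N6 and O3 from one molecule, C1 and C7 from the other. Take nothing about them on trust; read them off the drawing. The reaction as drawn is `CC(=O)/[CH:9]=[N+:6](/C)[O-:3].C[C:7]#[C:1]c1ccco1>>CC(=O)[C@@H:9]1[N:6](C)[O:3][C:7](C)=[C:1]1c1ccco1`. As drawn, from left to right, this step is a 1,3-dipolar cycloaddition of a nitrone to an alkyne.

Start with the molecule on the left, `CC(=O)/[CH:9]=[N+:6](/C)[O-:3]`. C9 carries a hydrogen and the carbonyl group, and it is doubly bonded to N6. N6 carries a methyl group and a formal positive charge, while O3, bonded to N6, carries the formal negative charge. The other molecule, `C[C:7]#[C:1]c1ccco1`, has a triple bond between C1 and C7. C7 carries a methyl group and C1 a furan ring.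

Check the other side of the arrow atom by atom: `CC(=O)[C@@H:9]1[N:6](C)[O:3][C:7](C)=[C:1]1c1ccco1`. C9 is bonded to C1 and O3 is bonded to C7, so a ring closes, running C9, N6, O3, C7, C1. Two bonds form, C9-C1 and O3-C7. C9-N6 drops to a single bond. The triple bond C1-C7 is drawn as a double bond in the product, and both formal charges are gone. C9 keeps its hydrogen and its carbonyl group. One item of shape belongs here too: the transition state is s-trans, with the oxygen of the non-reacting carbonyl group on C9 on the side of its bond to C9 away from the double bond C9-N6.

The drawing ends here; energies and bond orders come from the calculation. The setting, unless another is named: electronic energy, B3LYP-D3(BJ)/def2-SVP, the gas phase, with a barrier measured from the complex of the two partners. Bond orders are Wiberg bond orders in the IAO basis. The path runs in one stage.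

Where, then, does the transition state lie? 44% of the stretch of the path in which the bonds change lies before the transition state. And what do C9-C1 and O3-C7 look like at that saddle point? At 44% of the stretch of the path in which the bonds change, the electronic energy at B3LYP-D3(BJ)/def2-SVP in the gas phase is 17.9 kcal/mol above the complex of the two partners, with C9-C1 at 2.23 Å (bond order 0.30), O3-C7 at 2.05 Å (0.34). How high is the climb to it? The calculation has a 17.9 kcal/mol barrier at B3LYP-D3(BJ)/def2-SVP in the gas phase, in electronic energy, above the complex of the two partners. Beside it stands a 19.3 kcal/mol barrier at ωB97M-V/def2-TZVP//B3LYP-D3(BJ)/def2-SVP in the gas phase, in electronic energy, above the complex of the two partners.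

Does this transition state count as early or late? Early or late is judged here by the bond orders: on average the two forming bonds have come 32% of their way at the transition state (early under 40%, late over 60%), which makes it early; the place on the way, in per cent of the stretch, is a second measure.

What has become of C9-C1 and O3-C7 further along the path? At 98% of the stretch of the path in which the bonds change, the electronic energy at B3LYP-D3(BJ)/def2-SVP in the gas phase is 22.7 kcal/mol below the complex of the two partners, with C9-C1 at 1.60 Å (bond order 0.92), O3-C7 at 1.43 Å (0.99). From the point at 98% of that stretch the energy has 14.2 kcal/mol yet to fall to the minimum at the product end of the path. The calculation arrives at a -36.9 kcal/mol reaction energy at B3LYP-D3(BJ)/def2-SVP in the gas phase, in electronic energy, between the minima at the two ends of the path.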